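`CCO[C@H:9]1[O:3][O:5][O:1][CH2:7]1`

On C9 of the reaction `CCO[C@H:9]1[O:3][O:5][O:1][CH2:7]1>>[O+:1]([O-:5])=[CH2:7].CCO[CH:9]=[O:3]` sit an ethoxy group and one hydrogen, and C7 is a methylene carbon with two hydrogens. C9 is joined to two oxygens, O3 and the ethoxy oxygen, while C7 is joined to one, O1. The ethoxy oxygen stands outside the ring, and its ethyl chain carries no label. C9 is drawn as a stereocentre; C7 is drawn as none.

What does the reactant's ring consist of? Walking round it from C9 gives O3, O5, O1 and C7, and C7 is joined directly to C9. That makes a five-membered ring of two neighbouring carbons and three oxygens in an unbroken chain. The reactant as drawn has no formal charges.

What do the products contain? The first, `[O+:1]([O-:5])=[CH2:7]`, holds C7, O1 and O5, with a positive formal charge on O1 and a negative one on O5. The second, `CCO[CH:9]=[O:3]`, is ethyl formate and holds C9, O3, the ethoxy group and the hydrogen on C9. Each ring atom thus ends up in one of the two fragments, the three atoms C7, O1 and O5 in one and the two atoms C9 and O3 in the other.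

As drawn, from left to right, this step is a cycloreversion of a primary ozonide to a carbonyl oxide and a carbonyl compound.

Which bonds change? Two bonds of the ring break: C7-C9 breaks, and O5-O3 breaks. Two other bonds of the ring change their order: C7-O1 rises to a double bond, and O3-C9 rises to a double bond. All four changes belong to the same step, and no new bond appears between atoms that were apart in the reactant.

What happens to the groups on the two carbons? Both hydrogens stay on C7, which becomes the methylene end of the carbonyl oxide. The hydrogen and the ethoxy group stay on C9, which becomes the carbon of the ester group in ethyl formate. C9 is drawn as no stereocentre in that product. The ethyl chain passes through the step as drawn, unchanged.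

How far a bond has come means the share that it has made of its change in Wiberg bond order between the path's two ends; energies are electronic, at B3LYP-D3(BJ)/def2-SVP, in the gas phase, counted from the minimum at the reactant end of the path. The barrier comes to 11.8 kcal/mol, the reaction energy to -18.9 kcal/mol. The saddle point has C7-C9 at 1.79 Å (bond order 0.62) and O5-O3 at 2.01 Å (bond order 0.40).

On the mean the two breaking bonds have come 46% of their way at the saddle point; the 32 steps of its class computed alike show a median of 54%, eight of ten between 53% and 58%: this step lies under the lower end of that span. Of these steps the half with a reaction energy of -10.1 kcal/mol or under has its saddle points at a median of 54%, the other half at 56%: in this class the bonds have come less far at the saddle points of the more downhill steps; this step is of the more downhill half. Three classes computed alike, in the order of their median reaction energies, each with that median and with the median of how far the bonds have come at its saddle points: 67 steps of the kind an allylboration of an aldehyde: -36.4 kcal/mol, 38%; this step's own class, 32 steps: -10.1 kcal/mol, 54%; 409 steps of the kind a retro-hetero-Diels-Alder loss of carbon dioxide from a 3,6-dihydro-2-pyranone to a diene: -0.4 kcal/mol, 53%. In 0 of every 100 steps of this step's class the bond that stands in C7-C9's place is further along at the saddle point than the one in O5-O3's, in 91 the other way round; in 9 the two are level or no call can be made; in this step O5-O3 is the further along.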